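The reactant `C=[C:9]([O:4][C:8](C)=O)[C:5](N)=O` is an enol ester. Its central carbon C9 carries three things: a terminal methylene group through a double bond, the ester oxygen O4, and the carbonyl carbon C5 of a primary amide. O4 in turn is bonded to C8, the carbonyl carbon of an acetyl group that bears a methyl group. The products are `C[C:8](=O)[C:5](N)=O`, in which the two carbonyl carbons are directly joined, and `C=[C:9]=[O:4]`, which keeps C9, O4 and the methylene end. Reading one side against the other, C8-C5 forms, while C5-C9 breaks and C8-O4 breaks. The bond C9-O4, drawn single in the reactant, rises to a double bond in the cumulated product. The four reacting atoms C8, O4, C9 and C5 make up a ring of four atoms at the transition state.

From the structures alone, a forecaster expected a difficult reaction. The forecaster reasoned that the amide carbon would be a poor partner for a new bond and that the new link would have to join two carbonyl carbons. It reasoned that the four-centre arrangement would add to the cost, so the barrier should lie above what pericyclic reactions usually ask. The forecaster thought that the departure of the cumulated fragment would set the pace, so that C5-C9 should give way before C8-C5 closes. The acetyl group was expected to swing over only as the fragment leaves, and the path should therefore run in two stages. The forecaster argued that the products would gain little over the reactant, and it reasoned that the transition state should thus come late.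

Two conventions are needed for following the path: by bond order is meant the Wiberg bond order in the IAO basis, and energies are given in electronic energy at B3LYP-D3(BJ)/def2-SVP in the gas phase, unless something else is named, and a barrier is counted from the minimum at the reactant end of the path.

The place to look is the middle of the stretch, where all three contacts of the four-atom ring can be inspected side by side: at 51% of the stretch of the path in which the bonds change the electronic energy at B3LYP-D3(BJ)/def2-SVP in the gas phase is 81.4 kcal/mol above the minimum at the reactant end of the path, with C8-C5 at 2.14 Å (bond order 0.20), C5-C9 at 1.88 Å (0.54), C8-O4 at 1.98 Å (0.31). A short way beyond this point stands the top of the profile, which the calculation puts as an 83.0 kcal/mol barrier in electronic energy above the minimum at the reactant end of the path at B3LYP-D3(BJ)/def2-SVP in the gas phase. A single-point energy on the same geometry gives an 86.3 kcal/mol barrier in electronic energy above the minimum at the reactant end of the path at ωB97M-V/def2-TZVP//B3LYP-D3(BJ)/def2-SVP in the gas phase. Regarding the height, the blind forecast of 52.0 kcal/mol for the barrier in electronic energy above the minimum at the reactant end of the path at B3LYP-D3(BJ)/def2-SVP in the gas phase came out 31.0 kcal/mol too low. As to where the summit sits, the blind forecast that the transition state would be late does not hold: judged by how far the bond changes have come, the transition state is central.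

What remains to be examined is the product end of the stretch, where the question is what is left of the old bonds to C9 and O4 and how the two carbonyl carbons stand to one another: at 100% of the stretch of the path in which the bonds change the electronic energy at B3LYP-D3(BJ)/def2-SVP in the gas phase is 40.2 kcal/mol above the minimum at the reactant end of the path, with C8-C5 at 1.67 Å (bond order 0.81), C5-C9 at 2.49 Å (0.03), C8-O4 at 2.32 Å (0.03).

Do the bonds change as a group or in sequence? For one pair the computed path is definite: along the path C8-C5 lags behind C8-O4. For the pair on which the forecaster committed itself, the blind forecast that C5-C9 would change before C8-C5 along the path has the numbers leaning in its favour: they put C5-C9 ahead, though not by enough on every measure for a firm call. The forecast that the path would run in two stages does not hold: the path has a single stage.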